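A: Start from the first look at the structures: `C[C@@H:8]1[CH:6]=[C:1](c2ccc(F)cc2)[CH2:3][C:4](=O)[O:2]1>>C/[CH:8]=[CH:6]/[C:1](c1ccc(F)cc1)=[CH2:3].O=[C:4]=[O:2]`. The forecaster thought the loss of carbon dioxide from this six-membered ring would be demanding. It reasoned that two sigma bonds would have to stretch before the new pi bonds and the carbon dioxide could form.

B: Give the step its name as drawn.

A: As drawn, from left to right, this step is a retro-hetero-Diels-Alder loss of carbon dioxide from a 3,6-dihydro-2-pyranone to a diene.

B: Then read the ring for me, atom by atom.

A: O2 is bonded to C8, which carries the methyl group, and to C4, the carbonyl carbon. C4 is bonded to C3, a methylene, and C3 is bonded to C1, which carries the fluorophenyl group. C1 is double-bonded to C6, and C6 is bonded to C8. C3-C4 and C8-O2 break. C3-C1 and C6-C8 each rise to a double bond, C1-C6 drops to a single bond, and O2-C4 rises to a double bond in the carbon dioxide.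

B: What did the forecaster make of the two substituents as far as the cost goes?

A: The forecaster judged that the fluorophenyl and methyl groups would lower the cost only modestly. Its figure for the barrier would rest on that judgement.

B: And the two breaking bonds at the saddle point?

A: The forecaster reasoned that C8-O2 was the more polarized bond and that the methyl group would stabilize partial positive character on C8. It reasoned that the fluorophenyl group would conjugate with the new diene and help C3-C4 loosen. The forecaster expected C3-C4 to lag a little as a bond between a saturated methylene and a carbonyl carbon. It expected both bonds to be stretched well beyond their normal lengths, with C3-C4 a little the longer of the two.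

B: Where on the path would that saddle point sit?

A: The forecaster expected a late transition state on the product side. It argued that the geometry would already be diene-like and the departing fragment nearly linear.

B: Now the calculation. What kind of point did it locate?

A: The optimised saddle point has a single imaginary frequency of 308i cm-1, and the path has a single stage.

B: Take C8-O2.

A: The ring has C8-O2 measuring 1.44 Å at the reactant end of the path, and the saddle point has C8-O2 measuring 2.25 Å at the transition state. The forecast of 2.10 Å for C8-O2 is 0.15 Å shorter than the calculated value and counts as a hit.

B: Then C3-C4.

A: Computed, the ring shows C3-C4 measuring 1.52 Å at the reactant end of the path, and the saddle point shows C3-C4 measuring 1.69 Å at the transition state. The forecast of 2.30 Å for C3-C4 is 0.61 Å longer than the calculated value.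

B: How far have the bonds come in terms of bond order?

A: The bond orders are of Wiberg's kind, in the IAO basis and the charges are IAO charges, at B3LYP-D3(BJ)/def2-SVP. The saddle point carries C3-C4 with a bond order of 0.71 at the transition state and C8-O2 with a bond order of 0.24. Around the ring it carries C3-C1 with a bond order of 1.19, C6-C8 with a bond order of 1.47 and O2-C4 with a bond order of 1.48. Then comes C1-C6 with a bond order of 1.39.

B: And as progress along each breaking bond?

A: C3-C4 has covered 27% of the way to its product bond order, and C8-O2 has covered 73% of the way to its product bond order. On average the two breaking bonds stand at 50% of their change in bond order, with a synchronicity of 0.53 at the transition state. The blind forecast that the transition state would be late does not hold: the saddle point is central.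

B: What of the sequence of the two bonds, and the motion at the saddle point?

A: Along the path C3-C4 lags behind C8-O2, and of the stretching of the two breaking bonds in the imaginary mode, C8-O2 makes up 65%.

B: Does the ring oxygen change in charge on the way there?

A: The calculation has O2 with a charge of -0.34 e at the reactant end of the path and O2 with a charge of -0.48 e at the transition state.

B: Energies now. What is the convention?

A: Unless something else is named, an energy here is an electronic energy at ωB97M-V/def2-TZVP on geometries from B3LYP-D3(BJ)/def2-SVP in the gas phase, and a barrier is counted from the reactant at its lowest located minimum.

B: What lies between the two ends of the step?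

A: Between them stands a 3.7 kcal/mol reaction energy in electronic energy between the separate, relaxed molecules of the two sides at ωB97M-V/def2-TZVP//B3LYP-D3(BJ)/def2-SVP in the gas phase.

B: What does a continuum medium do to the climb?

A: Going from the gas phase to a conductor-like polarizable continuum model of acetonitrile at B3LYP-D3(BJ)/def2-SVP, in electronic energy, lowers the barrier, counted from the reactant at its lowest located minimum, by 2.8 kcal/mol. Going from the gas phase to a conductor-like polarizable continuum model of toluene at B3LYP-D3(BJ)/def2-SVP, in electronic energy, lowers the barrier, counted from the reactant at its lowest located minimum, by 1.4 kcal/mol.

B: How high is the barrier itself, level by level?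

A: The barrier in electronic energy above the reactant at its lowest located minimum in the gas phase, always with the saddle point and the minima on both sides as optimised at B3LYP-D3(BJ)/def2-SVP, comes to 31.8 kcal/mol at B3LYP-D3(BJ)/def2-SVP, 41.1 kcal/mol at M06-2X/6-31G(d), 36.7 kcal/mol at PBE0-D3(BJ)/def2-SVP, 35.2 kcal/mol at ωB97X-D/6-311+G(d,p) and 37.4 kcal/mol at ωB97M-V/def2-TZVP. The blind forecast of 41.0 kcal/mol for the barrier in electronic energy above the reactant at its lowest located minimum at ωB97M-V/def2-TZVP//B3LYP-D3(BJ)/def2-SVP in the gas phase lies 3.6 kcal/mol over the calculated value.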